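How high is the barrier to this hydrogen transfer on rhodium? The answer begins with the drawing: `[RhH2+:3]<-1<-2(<-[OH:8]C)(<-[CH:6](=[CH2:7]2)CC2C(c3ccccc3C2=[O:2])=O)<-[P:4](CCC[P:5]1(C)C)(C)C>>[RhH+:3]<-1([C@@H:6](CC2C(c3c(C2=[O:2])cccc3)=O)[CH3:7])(<-[P:5](C)(C)CCC[P:4]1(C)C)<-[OH:8]C`

What happens here is a hydride shift from a cationic rhodium dihydride to the end carbon of a bound alkene. An arrow in the drawing shows a ligand atom that lends electrons to the metal, and arrows from neighbouring carbons stand for one side-on hold. The energies and coordinates are those of a neural network potential, OrbMol v2. In the starting complex Rh3 holds bis(dimethylphosphino)propane and methanol, along with a second hydride and the side-on alkene C6-C7. From C6 a methylene link runs to the ring carbon between the carbonyls of a dione fused to a benzene ring. The whole bears a single positive charge overall, and the counterion was left out. At the start the alkene is already lined up with the bond from Rh3 to H3.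

The forecaster was given the structures, the kind of step and a remark on the starting form, and no number. It reasoned that the cationic rhodium centre was electron-poor and held the alkene mainly through donation from the pi bond, which polarised the alkene and eased hydride transfer. With H3 already aligned, little reorganisation seemed necessary, and H3 was taken to go to the terminal carbon C7, leaving the metal on C6 as a secondary alkyl. The small methyl groups on phosphorus and the flexible chelate ring appeared to keep the steric cost low, despite the bulky chain. Strong phosphine donation was thought to weaken the metal-hydrogen bond, while the weakly held methanol could shift to accommodate the new geometry. These reasons pointed to a low barrier and an early to middling saddle point, with C7-H3 still long. The forecaster judged the bond exchange favourable but saw the open site and secondary alkyl taking back part of the gain, and it settled on moderate exothermicity.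

OrbMol v2 imitates ωB97M-V/def2-TZVPD, and a small network taught at that level on similar steps corrected the electronic energies. Zero-point energy is left out of the electronic energies, while a hydrogen moves in this step. Barriers count from the starting form, as gas-phase electronic energy. The path crosses a saddle point 3.9 kcal/mol above the start. The barrier comes from a single initial conformer. On the barrier the forecaster named 7.0 kcal/mol, which is 3.1 kcal/mol too high. The second minimum sits 1.8 kcal/mol below the first. The guess of -9.0 kcal/mol for end minus start was 7.2 kcal/mol too low. Forms with the ligands rearranged were not computed.

C7-H3 forms, and Rh3-H3 and Rh3-C7 pass into an agostic contact. In the starting form Rh3-H3 is 1.58 Å, at the top of the barrier 1.62 Å, in the final form 1.86 Å. The guess for Rh3-H3 at the saddle, 1.68 Å, lay 0.06 Å too long. Rh3-C7 goes from 2.28 Å through 2.24 Å at the top of the barrier to 2.32 Å. In the starting form the angle Rh3-H3-C7 is 72°, at the top of the barrier about 90°, in the final form 97°. C7-H3 is 1.18 Å in the final form, and no length is given for C7-H3 at the saddle point, where the method is less certain. The drawing leaves it out, but at the end H3 and C7 are still held by Rh3, an agostic contact. At the top of the barrier C6-C7 reads 1.42 Å; it is 1.37 Å in the starting form and 1.50 Å in the final form. At the top of the barrier Rh3-C6 is 2.16 Å, in the final form 2.07 Å. At the top of the barrier Rh3-P5 reads 2.32 Å; it is 2.36 Å in the starting form and 2.22 Å in the final form. Rh3-P4 runs from 2.26 Å in the starting form to 2.31 Å at the top of the barrier and to 2.36 Å in the final form. H8···O2 passes from 1.7 Å through 1.7 Å at the top of the barrier to 1.8 Å.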